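`C[Se@@:8](=[O:4])[CH2:3][CH2:7]c1cccc(Cl)c1`

Start with the drawing. Selenium Se8 carries a methyl group, a doubly bonded oxygen O4 and the methylene carbon C3. Next to C3 stands C7, which bears H7 and a benzene ring with a chlorine in the meta position. Written out, the step is `C[Se@@:8](=[O:4])[CH2:3][CH2:7]c1cccc(Cl)c1>>C[Se:8][OH:4].Clc1cccc([CH:7]=[CH2:3])c1`. As drawn, from left to right, this step is a selenoxide syn elimination. Which bonds change? H7-O4 forms, H7-C7 breaks, C3-Se8 breaks, Se8-O4 drops to a single bond, and C7-C3 gains double-bond character.

What should you expect from the drawing alone? The forecaster pictured O4 reaching back over selenium to H7 in a single cyclic transition state. The forecaster judged this an easy step. It reasoned that the polarized selenium-oxygen bond would make O4 strongly basic. It thought the long and weak carbon-selenium bond would give way readily. It expected negative character at C7 to spread into the ring, and it expected conjugation of the new alkene to lower the transition state. For the reaction energy, the forecaster reasoned that a carbon-hydrogen bond and a weak carbon-selenium bond would be traded for an oxygen-hydrogen bond and a conjugated pi bond. It concluded that the products should lie below the reactant.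

Now you need a convention for the energies. The level is ωB97M-V/def2-TZVP//B3LYP-D3(BJ)/def2-SVP in the gas phase and the energies are given in electronic energy, unless something else is named; a barrier is counted from the reactant at its lowest located minimum. How high is the saddle point? The calculation gives a 24.7 kcal/mol barrier in electronic energy above the reactant at its lowest located minimum at ωB97M-V/def2-TZVP//B3LYP-D3(BJ)/def2-SVP in the gas phase. The blind forecast of 16.0 kcal/mol for the barrier in electronic energy above the reactant at its lowest located minimum at ωB97M-V/def2-TZVP//B3LYP-D3(BJ)/def2-SVP in the gas phase lies 8.7 kcal/mol under the calculated value.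

What happens to that number as you change the kind of energy? With the zero-point term you have a 20.9 kcal/mol barrier in electronic energy with zero-point energy above the reactant at its lowest located minimum at ωB97M-V/def2-TZVP//B3LYP-D3(BJ)/def2-SVP in the gas phase. The next rung is a 20.9 kcal/mol barrier in enthalpy above the reactant at its lowest located minimum at ωB97M-V/def2-TZVP//B3LYP-D3(BJ)/def2-SVP in the gas phase. Next comes the quantity that enters a rate constant: the reversible work of carrying a mole of molecules up to the saddle point at fixed temperature and pressure. The harmonic treatment yields a 20.7 kcal/mol barrier in free energy (harmonic, 1 atm) above the reactant at its lowest located minimum at ωB97M-V/def2-TZVP//B3LYP-D3(BJ)/def2-SVP in the gas phase. Going from electronic energy to free energy (harmonic, 1 atm) at B3LYP-D3(BJ)/def2-SVP in the gas phase lowers the barrier, counted from the reactant at its lowest located minimum, by 4.0 kcal/mol. Treating the low modes differently, you get a 20.9 kcal/mol barrier in free energy (low modes after Grimme, 1 atm) above the reactant at its lowest located minimum at ωB97M-V/def2-TZVP//B3LYP-D3(BJ)/def2-SVP in the gas phase. Changing the standard state, you read a 20.7 kcal/mol barrier in free energy (harmonic, 1 M) above the reactant at its lowest located minimum at ωB97M-V/def2-TZVP//B3LYP-D3(BJ)/def2-SVP in the gas phase and a 20.9 kcal/mol barrier in free energy (low modes after Grimme, 1 M) above the reactant at its lowest located minimum at ωB97M-V/def2-TZVP//B3LYP-D3(BJ)/def2-SVP in the gas phase.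

From where is the count taken? The minimum at the reactant end of the path is a starting point of its own, and from it you find a 24.7 kcal/mol barrier in electronic energy above the minimum at the reactant end of the path at ωB97M-V/def2-TZVP//B3LYP-D3(BJ)/def2-SVP in the gas phase.

Where does the step lead? The geometry level gives a reaction energy of -6.2 kcal/mol in electronic energy between the minima at the two ends of the path at B3LYP-D3(BJ)/def2-SVP in the gas phase. The path then shows a reaction energy of -3.3 kcal/mol in electronic energy between the minima at the two ends of the path at ωB97M-V/def2-TZVP//B3LYP-D3(BJ)/def2-SVP in the gas phase. The separated products bring a reaction energy of 2.1 kcal/mol in electronic energy between the separate, relaxed molecules of the two sides at ωB97M-V/def2-TZVP//B3LYP-D3(BJ)/def2-SVP in the gas phase. The blind forecast of -4.0 kcal/mol for the reaction energy in electronic energy between the separate, relaxed molecules of the two sides at ωB97M-V/def2-TZVP//B3LYP-D3(BJ)/def2-SVP in the gas phase lies 6.1 kcal/mol under the calculated value.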